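As drawn in `CC(=O)[N-:7]/[N+:1](C)=[N:9]/C1CC1.C[CH:8]=[CH2:5]>>CC(=O)[N:7]1[N:1](C)[N:9](C2CC2)[CH2:5][C@@H:8]1C`, an acetyl group sits on N7, a methyl group on N1 and a cyclopropyl group on N9, and a methyl group sits on C8 of the alkene. As drawn, from left to right, this step is a 1,3-dipolar cycloaddition of an azimine to an alkene.

What does each molecule bring? The azimine is an open chain of three nitrogen atoms: N7, N1 and N9. N7 carries the formal negative charge and is bonded to the carbonyl carbon of the acetyl group. N1, in the middle of the chain, carries the formal positive charge along with its methyl group. N9 is joined to N1 by a double bond and bears the cyclopropyl group, a three-membered ring attached through one of its carbons. Propene is the alkene: C8 holds one hydrogen and the methyl group, and C5 is the methylene end with two hydrogens.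

Which bonds change? N9-C5 forms and N7-C8 forms. The nitrogen end bearing the cyclopropyl group joins the methylene end of the alkene, and the nitrogen end bearing the acetyl group joins the carbon bearing the methyl group. N1 forms no new bond. N9-N1 drops to a single bond, and C5-C8 drops to a single bond.

What is new in the product? It holds a new five-membered ring and carries no formal charge. The ring runs N7, N1, N9, C5, C8 and closes back to N7. The acetyl, methyl and cyclopropyl groups stay on N7, N1 and N9, C5 is a ring methylene, and C8, bearing one hydrogen and the methyl group, is a stereocentre with its configuration drawn.

Counted from the separated molecules: electronic energies, gas phase, geometries from B3LYP-D3(BJ)/def2-SVP throughout. The barrier of this step: 16.2 kcal/mol at B3LYP/def2-SVP; 6.7 kcal/mol at B3LYP-D3(BJ)/def2-SVP; the move, -9.5 kcal/mol. Over 162 steps of the class, computed alike, that change has a median of -10.3 kcal/mol; its middle eight tenths run from -11.6 kcal/mol to -8.5 kcal/mol: this step lies inside that span. Add the class's median to a barrier at B3LYP/def2-SVP: in eight of ten or more of these steps the sum lay within 1.8 kcal/mol of the barrier at B3LYP-D3(BJ)/def2-SVP; on a next step of the class allow for as much. This step's own sum, 5.9 kcal/mol, misses its barrier at B3LYP-D3(BJ)/def2-SVP by 0.8 kcal/mol: within the allowance; with nothing added the two barriers lie 9.5 kcal/mol apart; this step is itself among the 162 steps counted.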